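`C[S@:8]([CH2:5][CH:6]=[CH2:3])=[N:4]S(=O)(=O)c1ccc(F)cc1`

I start with what is drawn. S8 carries a methyl group, an allyl chain and a double bond to N4. N4 carries a sulfonyl group with a fluorophenyl ring on it. The chain runs from C5 on sulfur through C6 to C3, and C3 is the far end of its double bond.

The step as drawn is `C[S@:8]([CH2:5][CH:6]=[CH2:3])=[N:4]S(=O)(=O)c1ccc(F)cc1>>C[S:8][N:4](S(=O)(=O)c1ccc(F)cc1)[CH2:3][CH:6]=[CH2:5]`.

The step drawn here, read from left to right, is a [2,3] rearrangement of an allyl sulfilimine to an N-allyl sulfenamide.

I read the two sides. C3-N4 forms and C5-S8 breaks. C3-C6 and S8-N4 each drop to a single bond and C6-C5 rises to a double bond.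

How hard should this be? The forecaster reasoned that the sulfonyl group would make N4 a poor nucleophile toward C3. It reasoned that this would raise the barrier somewhat. The forecaster argued that the same group should also weaken and polarise the sulfur-nitrogen link, which would favour loss of the carbon-sulfur bond. It thought the new carbon-nitrogen bond would be stronger than the carbon-sulfur bond lost. The forecaster concluded that the step should release energy clearly. The forecaster guessed one value for the barrier and one for the reaction energy.

Now I need a number. Here the level is ωB97M-V/def2-TZVP//B3LYP-D3(BJ)/def2-SVP in the gas phase, energies are told in electronic energy and a barrier is measured from the reactant at its lowest located minimum, save where something else is named. The calculation gives a 25.1 kcal/mol barrier above the reactant at its lowest located minimum, in electronic energy at ωB97M-V/def2-TZVP//B3LYP-D3(BJ)/def2-SVP in the gas phase. The blind forecast of 22.0 kcal/mol for the barrier in electronic energy above the reactant at its lowest located minimum at ωB97M-V/def2-TZVP//B3LYP-D3(BJ)/def2-SVP in the gas phase lies 3.1 kcal/mol under the calculated value.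

That is one barrier, and I can quote the same saddle point in other kinds of energy. I go one kind at a time. First comes a 24.2 kcal/mol barrier above the reactant at its lowest located minimum, in electronic energy with zero-point energy at ωB97M-V/def2-TZVP//B3LYP-D3(BJ)/def2-SVP in the gas phase. Then I reach a 23.9 kcal/mol barrier above the reactant at its lowest located minimum, in enthalpy at ωB97M-V/def2-TZVP//B3LYP-D3(BJ)/def2-SVP in the gas phase. After that stands a 24.9 kcal/mol barrier above the reactant at its lowest located minimum, in free energy (harmonic, 1 atm) at ωB97M-V/def2-TZVP//B3LYP-D3(BJ)/def2-SVP in the gas phase. The low modes bring a 24.7 kcal/mol barrier above the reactant at its lowest located minimum, in free energy (low modes after Grimme, 1 atm) at ωB97M-V/def2-TZVP//B3LYP-D3(BJ)/def2-SVP in the gas phase.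

One choice remains. The standard state fixes the reference concentration of a dissolved species, the amount per volume at which its free energy is counted. Switching it gives a 24.9 kcal/mol barrier above the reactant at its lowest located minimum, in free energy (harmonic, 1 M) at ωB97M-V/def2-TZVP//B3LYP-D3(BJ)/def2-SVP in the gas phase. The low-mode version comes to a 24.7 kcal/mol barrier above the reactant at its lowest located minimum, in free energy (low modes after Grimme, 1 M) at ωB97M-V/def2-TZVP//B3LYP-D3(BJ)/def2-SVP in the gas phase.

Now I keep the geometries and change the level. One set of structures, the saddle point and the minima on both sides as optimised at B3LYP-D3(BJ)/def2-SVP, gives a barrier in electronic energy above the reactant at its lowest located minimum in the gas phase of 14.7 kcal/mol at B3LYP-D3(BJ)/def2-SVP, 24.2 kcal/mol at M06-2X/def2-TZVP, 21.7 kcal/mol at PBE0-D3(BJ)/def2-TZVP and 25.1 kcal/mol at ωB97M-V/def2-TZVP. I take the two shifts one at a time. Going from B3LYP-D3(BJ)/def2-SVP to M06-2X/def2-TZVP//B3LYP-D3(BJ)/def2-SVP, in electronic energy in the gas phase, raises the barrier, counted from the reactant at its lowest located minimum, by 9.5 kcal/mol. Going from B3LYP-D3(BJ)/def2-SVP to PBE0-D3(BJ)/def2-TZVP//B3LYP-D3(BJ)/def2-SVP, in electronic energy in the gas phase, raises the barrier, counted from the reactant at its lowest located minimum, by 7.0 kcal/mol.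

Where does the step lead? The path closes with a reaction energy of -16.8 kcal/mol between the minima at the two ends of the path, in electronic energy at ωB97M-V/def2-TZVP//B3LYP-D3(BJ)/def2-SVP in the gas phase. I also note a reaction energy of -24.3 kcal/mol between the minima at the two ends of the path, in electronic energy at B3LYP-D3(BJ)/def2-SVP in the gas phase. The calculation adds a reaction energy of -16.9 kcal/mol between the reactant and the product, each at its lowest located minimum, in electronic energy at ωB97M-V/def2-TZVP//B3LYP-D3(BJ)/def2-SVP in the gas phase. The blind forecast of -20.0 kcal/mol for the reaction energy in electronic energy between the reactant and the product, each at its lowest located minimum at ωB97M-V/def2-TZVP//B3LYP-D3(BJ)/def2-SVP in the gas phase lies 3.1 kcal/mol under the calculated value.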